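Here are the structures: `COc1cc2n(c(COc3ccc(C[CH:7][S:6]C)cc3)nc2cc1)C.c1cc(ccc1)S([CH:5]=[CH2:1])(=O)=O>>n1(C)c2c(nc1COc1ccc(C[C@@H:7]([CH2:1][CH:5]S(c3ccccc3)(=O)=O)[S:6]C)cc1)ccc(c2)OC`. The forecaster reasoned that S6 would stabilise the radical at C7 and make it fairly nucleophilic. In kind, the step is an addition of a carbon radical to an alkene with an acceptor group.

I read the drawing myself. C7 carries S6. C1 is the terminal carbon of the alkene, and C5 bears the sulfonyl group. The C7-C1 bond forms, and C1-C5 becomes a single bond. I commit to that much.

Now the forecast for the transition state. The forecaster expected the sulfonyl group to pull down the acceptor orbital of the alkene. It reasoned that the polar match would be good. It expected a clearly exothermic step because a carbon-carbon sigma bond would replace a pi bond. It concluded that the transition state should come early. The forecaster reasoned that the stabilised radical would push the transition state slightly later. It thought that polar assistance would offset that push. It judged that C7-C1 would have the length typical of an early transition state of this type.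

The barrier is the next question. The forecaster expected the sulfur to lose its stabilisation of the radical on addition. It expected the sulfonyl group to give the product radical only modest stabilisation. The forecaster pictured the two partners bound to each other through dispersion and through contacts between the rings and the sulfonyl group. It reasoned that part of that binding would be lost at the compact transition state. It concluded that this loss would add to the barrier.

Now for the calculation: the zero is the partners' complex, in gas-phase electronic energy. A neural network potential named OrbMol v2 provided both geometries and energies.

I look at the forming bond. The transition state has C7-C1 at 2.21 Å in the transition state. The forecast of 2.29 Å for C7-C1 proved 0.08 Å too long. The product has C7-C1 at 1.53 Å in the path's last minimum.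

I take the other bonds in turn. The calculation gives C1-C5 measuring 1.32 Å at the path's reactant end, a C1-C5 distance of 1.36 Å at the transition state and a C1-C5 distance of 1.48 Å at the product end of the path. C7-S6 comes next, with a C7-S6 separation of 1.71 Å at the reactant end of the path, a C7-S6 distance of 1.73 Å at the saddle and a C7-S6 distance of 1.82 Å at the product end of the path.

Now the energy. For the balance of the step I get a reaction energy of -23.2 kcal/mol, between the path's two minima. The climb comes out as a barrier of 5.3 kcal/mol. The blind guess of 9.0 kcal/mol for the barrier turned out 3.7 kcal/mol too high. Just one starting arrangement and conformer of the partners was followed. The potential imitates ωB97M-V/def2-TZVPD.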